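`C[C:9]#[N+:2][S-:4].CO[C@H](C)[CH:3]=[O:5]`

C9-C3 and S4-O5 are the two bonds that have to be made in `C[C:9]#[N+:2][S-:4].CO[C@H](C)[CH:3]=[O:5]>>CO[C@H](C)[C@@H:3]1[C:9](C)=[N:2][S:4][O:5]1`. Nothing is drawn as breaking outright, but two bonds give ground: C3-O5, a double bond in the aldehyde, drops to a single bond, and C9-N2, drawn triple in the starting material, ends up a double bond in the product. C9 carries its methyl group throughout, and C3 keeps its hydrogen and its side chain with the methoxy group. The drawn product holds a five-membered ring of two carbons, a nitrogen, a sulfur and an oxygen. As drawn, from left to right, this step is a 1,3-dipolar cycloaddition of a nitrile sulfide to a carbonyl group. This way round is computed here as a rival to the other one; whether partners of these two kinds take it in an experiment is not said here.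

As somebody who plans reactions, I want one number from a calculation, and a saddle point hands me several. How high is this one above the two starting molecules? How far does that figure move from one kind of energy to the next? And how far does it move when the same geometries go to other levels of theory?

Those questions need a common footing: what follows is electronic energy at ωB97M-V/def2-TZVP on geometries from B3LYP-D3(BJ)/def2-SVP in the gas phase wherever nothing else is named, with each barrier counted from the separated molecules. On that footing the step has a barrier of 16.3 kcal/mol in electronic energy above the separated molecules at ωB97M-V/def2-TZVP//B3LYP-D3(BJ)/def2-SVP in the gas phase.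

Now the kinds of energy, one rung at a time, starting from that bare electronic figure. The next rung is a barrier of 17.6 kcal/mol in electronic energy with zero-point energy above the separated molecules at ωB97M-V/def2-TZVP//B3LYP-D3(BJ)/def2-SVP in the gas phase. Then comes a barrier of 16.8 kcal/mol in enthalpy above the separated molecules at ωB97M-V/def2-TZVP//B3LYP-D3(BJ)/def2-SVP in the gas phase.

What a chemist wants for rates is the free energy of activation: the gap in free energy between the saddle point and the starting molecules, the figure that goes into the rate constant. The plain treatment of the vibrations brings a barrier of 27.8 kcal/mol in free energy (harmonic, 1 atm) above the separated molecules at ωB97M-V/def2-TZVP//B3LYP-D3(BJ)/def2-SVP in the gas phase. Another treatment of the soft vibrations brings a barrier of 29.4 kcal/mol in free energy (low modes after Grimme, 1 atm) above the separated molecules at ωB97M-V/def2-TZVP//B3LYP-D3(BJ)/def2-SVP in the gas phase. The standard state is the last switch on this ladder. For the plain treatment it comes to a barrier of 25.9 kcal/mol in free energy (harmonic, 1 M) above the separated molecules at ωB97M-V/def2-TZVP//B3LYP-D3(BJ)/def2-SVP in the gas phase. For the other treatment it comes to a barrier of 27.5 kcal/mol in free energy (low modes after Grimme, 1 M) above the separated molecules at ωB97M-V/def2-TZVP//B3LYP-D3(BJ)/def2-SVP in the gas phase.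

Now keep the geometries and change only the method behind the energies. Side by side, on the geometries optimised at B3LYP-D3(BJ)/def2-SVP, the saddle point's and those of the minima on both sides, the barrier in electronic energy above the separated molecules in the gas phase comes to 11.0 kcal/mol at B3LYP-D3(BJ)/def2-SVP, 17.4 kcal/mol at ωB97X-D/6-311+G(d,p), 15.2 kcal/mol at ωB97X-D/def2-SVP and 16.3 kcal/mol at ωB97M-V/def2-TZVP. Two of those figures can be set against the number from the level that made the geometries. Going from B3LYP-D3(BJ)/def2-SVP to ωB97X-D/def2-SVP//B3LYP-D3(BJ)/def2-SVP, in electronic energy in the gas phase, raises the barrier, counted from the separated molecules, by 4.2 kcal/mol. Going from B3LYP-D3(BJ)/def2-SVP to ωB97X-D/6-311+G(d,p)//B3LYP-D3(BJ)/def2-SVP, in electronic energy in the gas phase, raises the barrier, counted from the separated molecules, by 6.4 kcal/mol.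

Where the step leads is the last thing to read off. The path ends on a reaction energy of -8.1 kcal/mol in electronic energy between the minima at the two ends of the path at B3LYP-D3(BJ)/def2-SVP in the gas phase. The same path ends on a reaction energy of -19.9 kcal/mol in electronic energy between the minima at the two ends of the path at ωB97M-V/def2-TZVP//B3LYP-D3(BJ)/def2-SVP in the gas phase.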